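The drawing already tells which groups sit on the reacting atoms: `[CH:3]#[N+:4][S-:5].C/[N:9]=[CH:2]/CC(F)(F)F>>C[N:9]1[CH:3]=[N:4][S:5][C@H:2]1CC(F)(F)F`. In the three-atom chain of `[CH:3]#[N+:4][S-:5]`, C3 carries one hydrogen and a triple bond to N4, N4 bears the formal positive charge, and S5 at the other end bears the formal negative charge and no further group. In `C/[N:9]=[CH:2]/CC(F)(F)F`, N9 carries a methyl group and a double bond to C2. C2 carries one hydrogen and a methylene group, and that methylene group in turn carries the trifluoromethyl group.

As drawn, from left to right, this step is a 1,3-dipolar cycloaddition of a nitrile sulfide to an imine.

Two bonds form, C3-N9 and S5-C2. N9-C2 drops to a single bond, and C3 and N4 are drawn with a double bond between them on the right-hand side. The product `C[N:9]1[CH:3]=[N:4][S:5][C@H:2]1CC(F)(F)F` holds a five-membered ring. Its members are N9, C3, N4, S5 and C2. The methyl group stays on N9 and the hydrogen stays on C3, while N4 and S5 carry no formal charge any more. C2 now has four different neighbours, namely a hydrogen, the methylene group, S5 and N9, and it is drawn as a stereocentre.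

The drawing leaves heights and timing open, and these need a convention. Energies are given in electronic energy at B3LYP-D3(BJ)/def2-SVP in the gas phase, unless something else is named, and a barrier is counted from the complex of the two partners. By bond order is meant the Wiberg bond order in the IAO basis.

Where on the path does the transition state lie? The transition state comes at 18% of the stretch of the path in which the bonds change. The atoms to watch there are the two pairs, C3 with N9 and S5 with C2. 18% into the stretch of the path in which the bonds change, the electronic energy at B3LYP-D3(BJ)/def2-SVP in the gas phase stands at 7.2 kcal/mol above the complex of the two partners; C3-N9 is 2.05 Å long (bond order 0.32), S5-C2 is 2.98 Å long (0.16).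

How high is the barrier? The calculation finds a barrier in electronic energy above the complex of the two partners at B3LYP-D3(BJ)/def2-SVP in the gas phase that comes to 7.2 kcal/mol. Beside it stands a barrier in electronic energy above the complex of the two partners at ωB97M-V/def2-TZVP//B3LYP-D3(BJ)/def2-SVP in the gas phase that comes to 10.2 kcal/mol.

How far have the two forming bonds come at the transition state, by the measure of bond order? The two forming bonds have made 22% of their change in bond order at the transition state, on average: by that measure (under 40% early, over 60% late) it is early; where it lies on the way, in per cent of the stretch, is another measure.

Do C3-N9 and S5-C2 change in step, or one after the other? Along the path S5-C2 lags behind C3-N9. In numbers, C3-N9 reaches half of its change at 27% of the stretch of the path in which the bonds change, and S5-C2 reaches half of its change at 48% of that stretch. The path has a single stage.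

Toward the close of the stretch, the two bonds to read again are C3-N9 and S5-C2. 98% into the stretch of the path in which the bonds change, the electronic energy at B3LYP-D3(BJ)/def2-SVP in the gas phase stands at 30.1 kcal/mol below the complex of the two partners; C3-N9 is 1.42 Å long (bond order 1.06), S5-C2 is 1.88 Å long (0.92). At 98% of that stretch the path is not yet at its end: the energy there lies 7.3 kcal/mol above the minimum at the product end of the path. The step has a -37.4 kcal/mol reaction energy in electronic energy between the minima at the two ends of the path at B3LYP-D3(BJ)/def2-SVP in the gas phase.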